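`C[n:3]1[n:1][n:8][c:5](-c2ccccc2[N+](=O)[O-])[n:9]1`

Two ring bonds have to be broken here, C5-N8 and N3-N1, and in the same step N1-N8 ends as the triple bond of dinitrogen while C5-N9 ends as the carbon-nitrogen triple bond of the open-chain product. Written out with labels on the reacting atoms, the whole change is `C[n:3]1[n:1][n:8][c:5](-c2ccccc2[N+](=O)[O-])[n:9]1>>C[N-:3][N+:9]#[C:5]c1ccccc1[N+](=O)[O-].[N:1]#[N:8]`.

The starting material is `Cn1nnc(-c2ccccc2[N+](=O)[O-])n1`, a tetrazole: a five-membered ring of four nitrogens and one carbon, with a benzene ring attached at the carbon and a methyl group on one of the nitrogens. Its labelled form is `C[n:3]1[n:1][n:8][c:5](-c2ccccc2[N+](=O)[O-])[n:9]1`. Going round the ring from the atom with the methyl group, the order is N3, N1, N8, C5, N9, and back to N3. So N3 carries the methyl group and has N1 and N9 as its ring neighbours, while C5 carries the nitrophenyl group and has N8 and N9 as its ring neighbours. The nitro group stands on the benzene carbon right next to the one joined to C5.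

The pair N1 and N8 carries no substituent, and it leaves as `N#N`. What stays is `C[N-][N+]#Cc1ccccc1[N+](=O)[O-]`, labelled `C[N-:3][N+:9]#[C:5]c1ccccc1[N+](=O)[O-]`: an open chain that runs from the methyl group through N3 and N9 to C5 and on to the benzene ring. As drawn, N3 bears a formal negative charge and N9 a formal positive charge. The methyl group stays on N3 and the nitrophenyl group stays on C5. Every change of bonding lies in the tetrazole ring; the benzene ring and the nitro group are drawn alike on both sides of the arrow.

This reaction's class has a card, which rests on 39 reactions of our own computing; each is, as drawn, a loss of dinitrogen from a 2,5-disubstituted tetrazole to a nitrile imine, and has a path that joins its two ends; all of them have an acceptor group, an alkyl group or a substituted alkyl group as their varied group; of this reaction the same holds, and the card was counted without it. A barrier counts from the minimum at the reactant end of the path; all energies are electronic, at ωB97M-V/def2-TZVP//B3LYP-D3(BJ)/def2-SVP in the gas phase. From 45.7 kcal/mol to 52.9 kcal/mol run the middle eight tenths of the card's barriers; their median, 51.5 kcal/mol, is what the card estimates for this reaction. With each member left out in turn, the median of the others misses its barrier by 2.3 kcal/mol on the mean and comes within two kcal/mol for 79% of them. This reaction's barrier from the calculation itself is 52.0 kcal/mol. This barrier lies inside the span in which eight of ten of the card's barriers lie. The estimate missed by 0.5 kcal/mol, too low; that is smaller than the card's mean error of 2.3 kcal/mol. At the saddle point, for C5-N8 eight of ten of the card's reactions have 1.78 Å to 1.83 Å; their median, the estimate, is 1.81 Å, and the calculation gives 1.80 Å, 0.01 Å from it; for N3-N1 eight of ten of the card's reactions have 2.13 Å to 2.26 Å; their median, the estimate, is 2.16 Å, and the calculation gives 2.15 Å, 0.01 Å from it. As judged by how far its bonds have changed, the saddle point is late.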